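The bonds to be made, and the double bond to be given up, carry their labels in this scheme: `CC[C:2]#[N+:7][CH2-:6].C/[CH:5]=[CH:1]/C=O>>CC[C:2]1=[N:7][CH2:6][C@H:5](C)[C@H:1]1C=O`. The step drawn here, read from left to right, is a 1,3-dipolar cycloaddition of a nitrile ylide to an alkene.

The nitrile ylide `[CH2-:6][N+:7]#[C:2]CC` has three reacting atoms in a row: C2, N7 and C6. C2 carries the ethyl group and is joined to N7 by a triple bond. N7 bears the formal positive charge and has C6 as its other neighbour. C6 is a methylene end with two hydrogens and the formal negative charge. The two carbon ends of the ylide are C2 and C6, with N7 between them.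

The alkene `C/[CH:5]=[CH:1]/C=O` has its double bond between C5 and C1, drawn trans. C5 carries a methyl group and one hydrogen; C1 carries an aldehyde group and one hydrogen. The aldehyde group stands unchanged on both sides of the arrow.

The ends pair up as the labels say: C2 of the ylide meets C1, the alkene carbon with the aldehyde group, and C6 meets C5, the alkene carbon with the methyl group. C2-C1 forms and C6-C5 forms, and C1-C5 drops to a single bond.

The product `CC[C:2]1=[N:7][CH2:6][C@H:5](C)[C@H:1]1C=O` is neutral and holds a new five-membered ring with one nitrogen in it, made up of C2, N7, C6, C5 and C1. C2 now bears the ethyl group and a double bond to N7 within the ring. C1 bears the aldehyde group and C5 the methyl group, each with one hydrogen, and both are drawn as stereocentres. C6 is now a ring methylene.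

Barriers from the complex of the two partners, in electronic energy, in the gas phase, on geometries optimised at B3LYP-D3(BJ)/def2-SVP. Counted from the separated molecules this step's barrier at M06-2X/def2-TZVP is 1.2 kcal/mol: the two first bind to a complex 4.5 kcal/mol below them, and it is from that complex that the climb to the saddle point starts; so the barriers here count from it. The barrier of this step: 5.7 kcal/mol at M06-2X/def2-TZVP; 6.2 kcal/mol at ωB97M-V/def2-TZVP; the move, +0.5 kcal/mol. Of its class 193 steps are computed alike: for them that move has a median of 0.0 kcal/mol, and eight of ten lie between -0.3 kcal/mol and +0.5 kcal/mol: this step lies at the upper edge of that span. Between M06-2X/def2-TZVP and ωB97M-V/def2-TZVP the class's median move is small, 0.0 kcal/mol: on a next step of this class computed alike it is the allowance that counts: 0.5 kcal/mol around the barrier at M06-2X/def2-TZVP with the median added, as in eight of ten or more of these steps. For this step the sum is 5.7 kcal/mol and the barrier at ωB97M-V/def2-TZVP 6.2 kcal/mol: 0.5 kcal/mol apart, within the allowance; taken as it is, the barrier at M06-2X/def2-TZVP misses that at ωB97M-V/def2-TZVP by 0.5 kcal/mol; this step is one of the 193 steps counted.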